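`CCC(=O)[C:5]1=[CH:4][O:2][C:9]1(C)C>>CCC(=O)[C:5]([CH:4]=[O:2])=[C:9](C)C`

`C[C:9]1(C)[O:2][CH:4]=[C:5]1Br>>C[C:9](C)=[C:5](Br)[CH:4]=[O:2]`

Each of the two reactions drawn here, read from left to right, is a four-electron ring opening of a 2H-oxete.

The single change between the two structures is the group on C5: the propanoyl member carries a propanoyl group there, joined through its carbonyl carbon, and the bromo member carries a bromine atom. Each reactant is a four-membered ring of three carbons and one oxygen, with one carbon-carbon double bond inside the ring. Going round the ring, O2 is bonded to C4 and to C9, C4 bears a hydrogen and is double-bonded to C5, and C5 is single-bonded to C9. C9 carries two methyl groups. In both members the one bond that breaks is O2-C9, and this opens the ring; no new bond forms between atoms that were apart. As drawn, O2-C4 rises to a double bond, C5-C9 rises to a double bond, and C4-C5 drops to a single bond. The changed group sits on C5, which is neither end of the breaking bond; C5 is directly bonded to C9, one end of it. The propanoyl member's product is an open-chain keto aldehyde and the bromo member's an open-chain bromo aldehyde, each with C4 as the aldehyde carbon and O2 as its oxygen.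

The two barriers have the same kind of zero: the reactant at its lowest located minimum; both kinds of energy rest on the geometries computed at B3LYP-D3(BJ)/def2-SVP, and the harmonic frequencies are computed there too; the level and the medium stay the same throughout: B3LYP-D3(BJ)/def2-SVP, in the gas phase; at 1.0 kcal/mol or less a gap counts as too close to call; for the free energies every molecule counts as an ideal gas at 1 atm and 298.15 K.

In electronic energy the calculation gives 19.7 kcal/mol for the propanoyl member and 24.1 kcal/mol for the bromo member: the propanoyl member has the lower barrier, by 4.4 kcal/mol.

The propanoyl member's barrier stands at 17.6 kcal/mol and the bromo member's at 22.0 kcal/mol in free energy; between the two lies a gap of 4.4 kcal/mol, the propanoyl member being the lower.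

Between electronic energy and free energy the two barriers move by -2.1 kcal/mol (the propanoyl member) and -2.1 kcal/mol (the bromo member); the gap, the bromo member's barrier less the propanoyl member's, stays at +4.4 kcal/mol: unchanged to the tenth.

With 368 pairs of 264 reactions of this class counted, the sizes of the moves have these medians: 1.9 kcal/mol for a barrier, 0.4 kcal/mol for a gap; for eight of ten gaps the move is 1.0 kcal/mol or less; where the gap is called in electronic energy, in 296 pairs, the order holds in free energy in 282, turns in none and is too close to call in 14; this pair is one of those counted.

Turning to a further pair of the class, carry the gap over from electronic energy to free energy unchanged and allow 1.0 kcal/mol, which covers eight cases of ten; a single barrier is another matter: its median move, 1.9 kcal/mol, is at least twice the gap's, 0.4 kcal/mol; the 1.0 kcal/mol comes from the spread of the gaps' moves and says nothing of the error of the harmonic treatment.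

Here the gap moves by 0.0 kcal/mol, which is within the allowance of 1.0 kcal/mol; and the order stands: the lower barrier is the propanoyl member's in electronic energy and in free energy.

How often such an estimate holds was counted on some computed cases of the class; for further cases it may hold less often.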